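`C[C:5](C)=[S+:7][O-:9].Fc1c(F)c(F)c([C:2]#[CH:6])c(F)c1F`

Reading this as someone who plans syntheses, I start with what hangs on the atoms that will react. C5 carries two methyl groups, and its remaining bond is a double bond to S7. S7 bears a formal positive charge and is joined to O9, which bears a formal negative charge. On the other molecule, C2 carries a benzene ring with five fluorines, and both ring carbons next to the point of attachment are among those that bear a fluorine. C6 is the alkyne end and carries one hydrogen. Written with labels on the reacting atoms, the step runs `C[C:5](C)=[S+:7][O-:9].Fc1c(F)c(F)c([C:2]#[CH:6])c(F)c1F>>C[C:5]1(C)[S:7][O:9][CH:6]=[C:2]1c1c(F)c(F)c(F)c(F)c1F`.

As drawn, from left to right, this step is a 1,3-dipolar cycloaddition of a sulfine (a thiocarbonyl oxide) to an alkyne.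

Now follow the atoms from left to right. Two bonds form. C5-C2 joins the carbon with the two methyl groups to the alkyne carbon with the fluorinated ring. O9-C6 joins the oxygen to the alkyne carbon with the hydrogen. In the same step, C5-S7 drops to a single bond. C2-C6 is a triple bond on the left and a double bond on the right. S7-O9 is drawn as a single bond on both sides, and both formal charges are gone on the right.

Walking round the product from C5, one meets S7, O9, C6 and C2, then arrives back at C5, so a ring of five atoms closes. Each substituent stays on its own atom. The two methyl groups remain on C5, which now has S7 and C2 as its other neighbours. The fluorinated ring remains on C2, the ring carbon next to C5. The hydrogen remains on C6, the ring carbon next to O9. S7 stands between C5 and O9 and is bonded to neither alkyne carbon.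

At the saddle point, the reacting atoms form a ring of five atoms. How far have C5-C2 and O9-C6 come by then, and where does this step stand among its own class?

Energies are electronic, at B3LYP-D3(BJ)/def2-SVP in the gas phase, counted from the complex of the two partners; how far a bond has come means the share made of its change in Wiberg bond order between the path's two ends. The step has a barrier of 19.9 kcal/mol and a reaction energy of -49.6 kcal/mol. At the saddle point C5-C2 measures 2.48 Å (bond order 0.23) and O9-C6 measures 1.89 Å (bond order 0.44). The 405 steps of its class, computed alike, have a median of 30% for how far the two forming bonds have come at the saddle point, and eight of ten lie between 28% and 31%; here it is 31% on the mean: this step lies at the upper edge of that span, within a point of its end. Halved at the median of their reaction energies, -57.5 kcal/mol, these steps show a median of 29% at the saddle points of the more downhill half and of 30% in the other half: within a point of each other: in this class the two halves do not part; this step is of the less downhill half. Its class beside two others computed alike, in the order of their median reaction energies; each gives that median and the median of how far the bonds have come at the saddle points: this step's own class, 405 steps: -57.5 kcal/mol, 30%; 251 steps of the kind a [2+2] cycloaddition of two ketenes to a 4-alkylidene beta-lactone (the diketene type): -30.8 kcal/mol, 33%; 42 steps of the kind a Chugaev elimination: +2.6 kcal/mol, 45%. Within 2 points of the median of this step's class: there lie eight of ten or more of its steps, and so much a next step of the class has to allow for. A basis as small as def2-SVP describes oxidised sulfur poorly. With the geometries unchanged, a better level, ωB97M-V/def2-TZVP, gives this step a barrier of 28.1 kcal/mol and a reaction energy of -42.1 kcal/mol. At ωB97M-V/def2-TZVP the median reaction energy for this step's class would be about -50 kcal/mol in place of -57.5 kcal/mol.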